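How far along its path does the saddle point of this tetrazole step lie, and does it go with the other steps of its kind?

Let us begin at the reactant end of the path, before any bond has started to change, and take the whole reaction as drawn: `CCC[n:4]1[n:9][n:3][c:1](C(F)(F)F)[n:6]1>>CCC[N-:4][N+:6]#[C:1]C(F)(F)F.[N:9]#[N:3]`. The step drawn here, read from left to right, is a loss of dinitrogen from a 2,5-disubstituted tetrazole to a nitrile imine.

The reactant, `CCC[n:4]1[n:9][n:3][c:1](C(F)(F)F)[n:6]1`, is a tetrazole, a five-membered ring of four nitrogen atoms and one carbon atom. Walk round it with the labels in hand: N4 is bonded to N9, N9 to N3, N3 to C1, C1 to N6, and N6 to N4, which closes the circuit. Two of these atoms carry substituents. N4 bears a propyl chain, and C1 bears a trifluoromethyl group. N9, N3 and N6 bear no group at all, and N6 stands between the two substituted atoms, bonded to each of them.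

Now look at the right-hand side, where there are two products. The first, `CCC[N-:4][N+:6]#[C:1]C(F)(F)F`, holds N4, N6 and C1 in an open chain, with the propyl chain still on N4 and the trifluoromethyl group still on C1. It is drawn with a formal negative charge on N4, a formal positive charge on N6, and a triple bond between N6 and C1. The second, `[N:9]#[N:3]`, is dinitrogen: N9 and N3, joined by a triple bond and carrying no substituent.

Setting the two sides against each other tells us which bonds are involved. C1-N3 breaks. N4-N9 breaks. These two bonds are the ties that hold the N9 and N3 pair in the ring, one at each of its ends. No bond forms between atoms that were apart in the reactant. The other three ring connections, N9-N3, C1-N6 and N6-N4, join the same atoms on both sides of the arrow. Of these, C1-N6 and N9-N3 are drawn as triple bonds in the products, and N6-N4 is drawn as a single bond.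

A bond's progress is the share made of its change in Wiberg bond order from end to end of the path; the energies, electronic, in the gas phase, at B3LYP-D3(BJ)/def2-SVP, count from the minimum at the reactant end of the path. The step has a barrier of 45.5 kcal/mol and a reaction energy of +24.5 kcal/mol. At the saddle point C1-N3 measures 1.79 Å (bond order 0.52) and N4-N9 measures 2.26 Å (bond order 0.27). At the saddle point the two breaking bonds have come 71% of their way on the mean; its class, 74 steps computed alike, has a median of 68%, with eight of ten from 67% to 71%: this step lies at the upper edge of that span, within a point of its end. Up to a reaction energy of +20.4 kcal/mol, their median, these steps make up the less uphill half, with saddle points at a median of 68%; the other half at 69%: within a point of each other: in this class the two halves do not part; this step is of the more uphill half. Three classes, computed alike and ordered by their median reaction energies, each with that median and, behind it, the median of how far the bonds have come at its saddle points: 166 steps of the kind an intramolecular Diels-Alder reaction: -36.3 kcal/mol, 35%; 53 steps of the kind a [2+2] cycloaddition of a ketene with an alkene to a cyclobutanone: -28.4 kcal/mol, 41%; this step's own class, 74 steps: +20.4 kcal/mol, 68%. Eight of ten or more of the steps of this step's class keep within 3 points of its median; allow for as much on a next step of the class.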